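`C[C:6]1=[N:7]C[CH2:4]O1>>C[C:6]1=[O+][CH-:4]C[NH:7]1` is the first reaction, `C[O:5][CH:2](C)[C:11](C)(N)[CH2:3]N>>C[O:5][C:11](C)(N)[CH:2](C)[CH2:3]N` the second reaction. Which of the two has the higher barrier, the hydrogen shift from carbon to nitrogen inside the small ring or the exchange of a methoxy and an aminomethyl group between two neighbouring chain carbons, and does the order stay put on going from electronic energy to free energy?

Notes on the first reaction, starting from `C[C:6]1=[N:7]C[CH2:4]O1`. It is a five-membered ring made of one oxygen, one nitrogen and three carbons. C6 sits between the oxygen and N7, carries a methyl group outside the ring, and is drawn with a double bond to N7. Going on round the ring from N7 comes an unlabelled methylene, then C4, also a methylene, then the oxygen again. C4 is the carbon next to oxygen, and H4 is one of its two hydrogens. N7 has no hydrogen in the reactant. Count of bonds to hydrogen in the molecule: three on the methyl, two on each methylene, seven altogether.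

What changes: C4-H4 breaks and N7-H4 forms. The hydrogen moves from the carbon beside oxygen to the nitrogen, and the ring itself stays closed. C6-N7 drops to a single bond. The product `C[C:6]1=[O+][CH-:4]C[NH:7]1` is drawn with the double bond moved to the other side of C6, now between C6 and the ring oxygen. New in the product: a formal plus charge on that oxygen, a formal minus charge on C4, which keeps one hydrogen, and a hydrogen on N7. The reactant has no formal charges at all. Same atoms, same ring size, one molecule on each side.

Now the second reaction, starting from `C[O:5][CH:2](C)[C:11](C)(N)[CH2:3]N`. Open chain, no ring, no multiple bond, no formal charge. C2 carries the methoxy group through O5, a methyl group and one hydrogen, and it is bonded to C11. C11 has no hydrogen: its four partners are C2, a methyl group, an amino group and C3. C3 is a methylene that bears the second amino group, which makes C3 with its nitrogen an aminomethyl group. Count of bonds to hydrogen: three on the methoxy methyl, one on C2, three on each of the two carbon-bound methyls, two on C3, two on each amino group, sixteen altogether.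

What changes: C2-O5 breaks and C11-O5 forms, which takes the methoxy group from C2 to C11. C11-C3 breaks and C2-C3 forms, which takes the aminomethyl group the opposite way. Two bonds break and two form. C2 and C11 stay joined throughout. The reacting atoms C2, C3, C11 and O5 form a ring of four atoms at the transition state. In the product `C[O:5][C:11](C)(N)[CH:2](C)[CH2:3]N`, C11 bears methoxy, amino and methyl on one carbon, and C2 bears methyl, its hydrogen and the aminomethyl group. Every hydrogen stays on the atom that held it in the reactant.

Alike, read off the drawings: each is a rearrangement of one molecule into an isomer, nothing is added and nothing leaves, and each molecule contains oxygen and nitrogen. Different: a ring against a chain; a double bond that shifts against single bonds everywhere; formal charges in one product and none in the other; a single hydrogen changing its partner against two heavy groups trading places; seven bonds to hydrogen against sixteen.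

Sorting the pair by what the drawings show, in the first reaction a hydrogen is among the atoms whose bonds form or break, in the second reaction none is; both start from one molecule and end as one.

All barriers here stand at ωB97M-V/def2-TZVP on geometries from B3LYP-D3(BJ)/def2-SVP in the gas phase; each barrier is counted from the minimum at the reactant end of the path. Temperature 298.15 K; zero-point and thermal terms from a frequency calculation at B3LYP-D3(BJ)/def2-SVP. The barrier of the first reaction, kind by kind, in kcal/mol: 83.3 (electronic energy), 79.5 (with zero-point energy), 79.3 (enthalpy), 79.9 (free energy, harmonic, 1 atm), 79.9 (free energy, low modes after Grimme, 1 M). For the second reaction, in kcal/mol: 84.8 in electronic energy, 79.6 with zero-point energy, 80.6 as an enthalpy, 78.0 as a free energy (harmonic, 1 atm), 78.4 as a free energy (low modes after Grimme, 1 M). A move of the standard state from 1 atm to 1 M changes neither free-energy barrier: one species goes in and one saddle point comes out in each reaction. What is left of the last step once the standard state is set aside, 0.0 in the first reaction and +0.4 kcal/mol in the second, is the low modes' treatment after Grimme.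

For the ring's hydrogen shift set beside the chain's group swap, the second reaction's barrier is the higher by 1.5 kcal/mol in electronic energy and the lower by 1.5 kcal/mol in free energy (low modes after Grimme, 1 M): the two have changed places. With a hydrogen on the move in one drawing and heavy atoms trading places in the other, zero-point energy shifts the second reaction's barrier by -5.2 and the first reaction's by -3.8 kcal/mol; 1.4 kcal/mol lies between the two steps, and the lower one is the second reaction's. Back to the count of bonds to hydrogen: the first reaction has seven modes above 2,500 cm-1 in the reactant and six at the saddle point; the second has sixteen and sixteen; in both the first count equals the number of bonds to hydrogen atoms. Between the ring's travelling hydrogen and the chain's untouched ones, of the two zero-point steps the modes above 2,500 cm-1 give -4.4 in the first reaction and -0.4 kcal/mol in the second, 4.0 kcal/mol apart, the lower in the first reaction; all other modes together give +0.6 in the first and -4.8 kcal/mol in the second. And the hydrogen shift next to the heavy-atom swap: against the run of pairs of this kind, of which 79 in 100 show it, the reaction with a hydrogen among the atoms whose bonds form or break does not have the lower zero-point step. Placing the ring's hydrogen shift among its relatives, -3.8 kcal/mol is the first reaction's zero-point step; the 624 reactions from one molecule, where a hydrogen goes from carbon to nitrogen, have a median of -3.9, with the first tenth at -4.9 and the last at -3.1 kcal/mol: it lies between the two tenths. The chain's four-atom swap gets the same placing: the second reaction's zero-point step, -5.2 kcal/mol, lies below the first tenth of the 2,894 reactions from one molecule with no hydrogen among the atoms whose bonds form or break, whose changing bonds close a ring of four: median -1.9, first and last tenth -3.3 and -0.8 kcal/mol.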